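Two bonds are at issue in `C#[C:4][N@H+:3](C=C)[O-:7]>>C#[C:4][O:7][NH:3]C=C`: O7-C4 forms and N3-C4 breaks. The bonds that change in this step: a carbon-oxygen bond forms and a carbon-nitrogen bond breaks; the members of its class, steps that start from one molecule, drawn from a public data set and recomputed here, share this pattern. For the class it counts which bonds change and which of them share an atom, nothing else in the molecule; no member has more than 10 non-hydrogen atoms. The reactant `C#[C:4][N@@H+:3]([O-:7])C=C` is an open-chain molecule of six non-hydrogen atoms. Its centre is N3, which carries four substituents: a hydrogen, O7, an ethynyl group attached through C4, and a vinyl group. N3 bears a formal positive charge and O7 a formal negative charge, so the molecule as a whole is neutral. N3 is drawn as a stereocentre, with its configuration specified. O7 is bonded to N3 alone. C4 is one end of a carbon-carbon triple bond, and the other end of that triple bond bears a hydrogen. O7 and C4 are both neighbours of N3, so the new bond joins two atoms that share that neighbour. In the product `C#[C:4][O:7][NH:3]C=C`, C4 bears O7 in place of N3, O7 links C4 to N3, and N3 bears O7, its hydrogen and the vinyl group, with O7 and N3 both formally neutral. Both barriers are electronic energies in the gas phase, counted from the minimum at the reactant end of the path, on geometries from B3LYP-D3(BJ)/def2-SVP. This step's barrier is 24.9 kcal/mol at M06-2X/def2-TZVP and 23.8 kcal/mol at ωB97M-V/def2-TZVP: it moves by -1.1 kcal/mol. Of its class 145 steps are computed alike: for them that move has a median of -2.1 kcal/mol, and eight of ten lie between -3.2 kcal/mol and +0.1 kcal/mol: this step lies inside that span. The class moves by -2.1 kcal/mol in the median, by less than its allowance; on a single step the median may help or not; for a next step of this class computed alike, add the class's median to its barrier at M06-2X/def2-TZVP and allow 2.2 kcal/mol either way for the barrier at ωB97M-V/def2-TZVP: the sum lay that near in eight of ten or more of the steps counted. Left as it stands, this step's 24.9 kcal/mol at M06-2X/def2-TZVP lies 1.1 kcal/mol from its barrier at ωB97M-V/def2-TZVP; adding the median gives 22.8 kcal/mol and leaves 1.0 kcal/mol: within the allowance. This step is itself among the 145 steps counted.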